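Let us put the step on the board: `C/[C:2](=[N:6]/[C:1](=O)[N:4](C)C)[CH:8]=[CH2:7]>>C[C:2]1([N:6]=[C:1]=O)[CH2:7][CH:8]1[N:4](C)C`. The forecaster thought of N4, the dimethylamino nitrogen, as a reasonable nucleophile and mistook C8 for the beta-carbon of a conjugated azadiene, though C8 is the alpha-carbon and the beta-carbon is C7. From that mistaken premise it reasoned that N4 could move onto C8 at the start and push electron density through C2 toward N6. The emerging isocyanate was thought to accept that charge. N4-C1 should then loosen, and the forecaster pictured that bond as stretched but still present at the transition state. The closure of C2-C7 was thought to be the least natural part of the change. That bond should lag and should still be long at the transition state. The forecaster judged that the new three-membered ring and the broken amide bond would both add to the barrier. The forecaster concluded that the advanced nitrogen transfer and the lagging ring closure would balance, with the transition state central on the path.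

Now let us read the drawing carefully. On the left, N4 and its two methyl groups sit on the carbonyl carbon C1, N6 joins C1 to C2, and C2 carries a methyl group and the alkene carbons C8 and C7. On the right, C2, C7 and C8 make a three-membered ring, N4 sits on C8, and C2 carries the isocyanate group. Two bonds form, C2-C7 and N4-C8, and one breaks, N4-C1. C8-C7 drops to a single bond, C2-N6 drops to a single bond, and C1-N6 rises to a double bond. The reacting atoms form a ring of six atoms at the transition state.

Now we turn to the calculation, and we begin by agreeing on how we count: unless something else is named, an energy here is an electronic energy at M06-2X/def2-TZVP on geometries from B3LYP-D3(BJ)/def2-SVP in the gas phase, and a barrier is counted from the minimum at the reactant end of the path. The path runs in one stage. How high is the climb? In the calculation, with the saddle point and the minima on both sides kept as optimised at B3LYP-D3(BJ)/def2-SVP, the barrier in electronic energy above the minimum at the reactant end of the path in the gas phase comes to 50.3 kcal/mol at B3LYP-D3(BJ)/def2-SVP, 49.8 kcal/mol at ωB97M-V/def2-TZVP and 49.8 kcal/mol at M06-2X/def2-TZVP. The blind forecast of 44.0 kcal/mol for the barrier in electronic energy above the minimum at the reactant end of the path at M06-2X/def2-TZVP//B3LYP-D3(BJ)/def2-SVP in the gas phase lies 5.8 kcal/mol under the calculated value. For the balance of the whole step we write down a 5.4 kcal/mol reaction energy in electronic energy between the minima at the two ends of the path at M06-2X/def2-TZVP//B3LYP-D3(BJ)/def2-SVP in the gas phase.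

Next we go to the geometry, bond by bond. For the ring closure the optimised structures have a C2-C7 distance of 2.26 Å at the transition state, against a C2-C7 distance of 1.51 Å at the product end of the path. The blind forecast of 2.15 Å for C2-C7 at the transition state is 0.11 Å shorter than the calculated value and counts as a hit. For the amide bond we write an N4-C1 distance of 1.37 Å at the reactant end of the path, then an N4-C1 distance of 1.61 Å at the transition state. The forecast of 1.95 Å for N4-C1 is 0.34 Å longer than the calculated value. The bond to the incoming nitrogen has an N4-C8 distance of 1.67 Å, against an N4-C8 distance of 1.43 Å at the product end of the path.

We now fix a measure: by bond order is meant the Wiberg bond order in the IAO basis, by charge the IAO charge, at B3LYP-D3(BJ)/def2-SVP. The bonds that change order have C8-C7 with a bond order of 1.22 at the transition state, C1-N6 with a bond order of 1.28 and C2-N6 with a bond order of 1.44. Among the forming bonds, the bond order of C2-C7 at the transition state, 0.31, is smaller than that of N4-C8, 0.67. How far has each bond come? C2-C7 stands at 32% of its change in bond order at the transition state, and N4-C8 stands at 65% of its change in bond order. N4-C1 stands at 40% of its change in bond order. N4-C8 is further along than C2-C7 at the transition state. Where does that leave the whole structure on the path? On average the three forming and breaking bonds stand at 46% of their change in bond order at the transition state. The blind forecast that the transition state would be central holds: the transition state is central.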